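A: How high is the barrier in this step?

B: Take the drawing first, and then we can climb. `[Rh+2:3]<-1<-2<-3<-4([O:6]C(=[O:1])C)(<-[n:5]5c(O)c(C)c(=O)n(c5-c5[cH:4]cccc5)Cc5ccccc5)<-[cH-]5[cH]1[cH]4[cH]2[cH]53>>[Rh+2:3]1<-2<-3<-4<-5(<-[cH]6[cH]2[cH]5[cH]4[cH-]63)(<-[n:5]2c(c(c(=O)n(c2-c2cccc[c:4]21)Cc1ccccc1)C)O)<-[O:6]=C(C)[OH:1]`

A: Where do the shapes and energies come from?

B: The origin of the coordinates and energies is OrbMol v2 (a neural network potential).

A: How do I read the marks around the metal?

B: Arrows in the drawing mark ligand atoms that lend electrons to the metal, and arrows from neighbouring carbons stand for one side-on hold.

A: What sits on Rh3, then?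

B: In the starting complex Rh3 holds cyclopentadienyl and acetate. O6 ties the acetate to Rh3, and O1 is its other oxygen. N5 also reaches the metal. It belongs to a six-membered ring with a hydroxy group, a methyl group, a ring carbonyl and a benzyl group on the second ring nitrogen. The ring carbon beside N5 carries a phenyl ring, and C4 is the phenyl carbon next to that junction, with H4 on it.

A: What kind of step is this?

B: The step is a carbon-hydrogen cleavage at rhodium in which a bound carboxylate takes the hydrogen.

A: Which bonds change?

B: As drawn, Rh3-C4 and H4-O1 form, and C4-H4 breaks. The end drawing has a new five-membered ring of Rh3, C4, two carbons and N5, and O1 carries the former H4 in an acetic acid that stays on the metal through O6.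

A: How far is C4 from the metal before anything happens?

B: At the start C4 touches Rh3, although the drawing gives no bond.

A: How does the shape run through the three points?

B: C4-H4 passes from 1.08 Å at the outset to 1.32 Å at the top. Rh3-C4 stands at 2.21 Å at the top, against 2.56 Å at the outset and 2.01 Å at the finish. H4-O1 is 1.34 Å at the top and 0.98 Å at the finish. At the top the angle C4-H4-O1 comes to 168°. Rh3-O6 goes from 2.03 Å through 2.07 Å at the top to 2.14 Å. The angle N5-Rh3-C4 is 77° at the top and 78° at the finish.

A: Does anything balance the charge?

B: The system is a cation with one charge, taken without a counterion.

A: How far can I trust the energies?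

B: OrbMol v2 imitates ωB97M-V/def2-TZVPD; a small network trained at this level on like steps corrected the electronic energies.

A: Do they carry any vibrational term?

B: Zero-point energy is missing from the electronic energies, while a hydrogen moves in this step.

A: Now the energies, please.

B: Counting starts at the starting minimum, with gas-phase electronic energy. The step takes a climb of 10.3 kcal/mol to the saddle point. A single initial conformer lies behind the barrier.

A: Which form is the zero?

B: The barrier counts from the form with one free carboxylate arm, not from the chelate.

A: Where does the step end up?

B: The second minimum sits 7.1 kcal/mol below the first.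

A: What about the rest of the cycle?

B: The remaining steps of the cycle were not calculated.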